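`O=C(C(F)(F)F)[C:4]1=[CH:5][C:2](=O)[C@@H:8]1F`

Notes to self, written so I can pick this up cold. What sits where: C8 carries a fluorine and a hydrogen and is bonded to C2 and C4. C2 is a carbonyl carbon, with its oxygen on it. C4 carries the trifluoroacetyl group and is double-bonded to C5, which has one hydrogen. The reactant is a four-membered ring, and every ring atom is carbon. C8 is the one stereocentre as drawn.

The reaction as drawn: `O=C(C(F)(F)F)[C:4]1=[CH:5][C:2](=O)[C@@H:8]1F>>O=C(C(F)(F)F)/[C:4]([CH:5]=[C:2]=O)=[CH:8]/F`

As drawn, from left to right, this step is an electrocyclic ring opening of a cyclobutenone to a vinylketene.

Reading across the arrow: C2-C8 breaks, so the ring is lost. C2-C5 rises to a double bond, which leaves C2 with a double bond on each side, one to its oxygen and one to C5. C4-C8 rises to a double bond, and C8 keeps its fluorine and its hydrogen. C5-C4 drops to a single bond. The trifluoroacetyl group stays on C4 in both drawings, and its bonds are off the list of bonds that change.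

That leaves some things open. How high is the climb? Where in the stretch of bond change does the transition state lie? Where does C2-C8 stand in its own change by then? Do the four listed bonds change in one go, or in separate stages?

Conventions for these notes: barriers are counted from the minimum at the reactant end of the path; unless something else is named they are given in electronic energy, in the gas phase, at B3LYP-D3(BJ)/def2-SVP. Also, by bond order is meant the Wiberg bond order in the IAO basis.

The bond to watch is C2-C8, the ring bond between the carbonyl carbon and the carbon bearing fluorine. At 3% of the stretch of the path in which the bonds change the electronic energy at B3LYP-D3(BJ)/def2-SVP in the gas phase is 12.5 kcal/mol above the minimum at the reactant end of the path, with C2-C8 at 1.68 Å (bond order 0.84).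

Now the saddle point, and where it sits. The transition state comes at 51% of the stretch of the path in which the bonds change, and judged by how far the bond changes have come, the transition state is central. For its height, the calculation has a barrier of 31.5 kcal/mol in electronic energy above the minimum at the reactant end of the path at B3LYP-D3(BJ)/def2-SVP in the gas phase. Right beside it stands a barrier of 35.6 kcal/mol in electronic energy above the minimum at the reactant end of the path at ωB97M-V/def2-TZVP//B3LYP-D3(BJ)/def2-SVP in the gas phase.

What about the breaking bond on its own? C2-C8 reaches half of its change at 46% of the stretch of the path in which the bonds change. And for all four listed bonds, along the path the bonds change in one stage.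

Next to look at is C2-C8 again, on the other side of the saddle point, with the ring bond stretched open between the carbonyl carbon and C8. At 96% of the stretch of the path in which the bonds change the electronic energy at B3LYP-D3(BJ)/def2-SVP in the gas phase is 15.6 kcal/mol above the minimum at the reactant end of the path, with C2-C8 at 2.45 Å (bond order 0.11). At 96% of that stretch the path is not yet at its end: the energy there lies 27.2 kcal/mol above the minimum at the product end of the path. The calculation gives a -11.6 kcal/mol reaction energy in electronic energy between the minima at the two ends of the path at B3LYP-D3(BJ)/def2-SVP in the gas phase.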